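Take the two molecules on the left of `Clc1ccc([CH:5]=[N+:4]=[N-:2])cc1.FC(F)(F)[C:1]#[CH:3]>>FC(F)(F)[C:1]1=[CH:3][N:2]=[N:4][C@H:5]1c1ccc(Cl)cc1` and read the groups off them. C5 carries one hydrogen and a phenyl ring with a chlorine para to the point of attachment. C5 is double-bonded to N4, and N4 is double-bonded in turn to the terminal nitrogen, N2. As drawn, N4 bears a formal positive charge and N2 a formal negative one. And the other molecule? Its triple bond joins C1, which bears the trifluoromethyl group, to C3, which bears a single hydrogen. As drawn, from left to right, this step is a 1,3-dipolar cycloaddition of a diazo compound to an alkyne.

Which end of one molecule meets which end of the other? You can read that from the product. Two bonds form. C5-C1 joins the diazo carbon to the alkyne carbon with the trifluoromethyl group. N2-C3 joins the terminal nitrogen to the alkyne carbon with the hydrogen. What becomes of the bonds already there? C5-N4 drops to a single bond, and C1-C3 drops to a double bond. The link between the two nitrogen atoms is drawn as a double bond on both sides of the arrow. What about the formal charges on N4 and N2? You will find none in the product.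

What is new in the product, then? It has a five-membered ring, closed through the two new bonds. C5 is now a ring carbon with a drawn configuration, and it bears the hydrogen and the chlorophenyl group.

On geometries from B3LYP-D3(BJ)/def2-SVP throughout: electronic energies in the gas phase, with barriers from the separated molecules. This step's barrier reads 12.2 kcal/mol at M06-2X/def2-TZVP and 10.4 kcal/mol at ωB97M-V/def2-TZVP, a move by -1.8 kcal/mol. The class's own record, 226 steps computed alike: a median move of -1.9 kcal/mol, eight of ten from -2.4 kcal/mol to -1.4 kcal/mol: this step lies inside that span. In eight of ten or more of these steps the class's median, added to the barrier at M06-2X/def2-TZVP, gave the barrier at ωB97M-V/def2-TZVP to within 0.5 kcal/mol: on a next step of the class computed alike allow for that much. On this step itself 12.2 kcal/mol with the median added gives 10.3 kcal/mol, 0.1 kcal/mol from the 10.4 kcal/mol at ωB97M-V/def2-TZVP: within that allowance.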